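`C/[N:4]=[N+:5](\C)[N-:6]C1CCC1.[CH:8]#[CH:1]>>C[N:4]1[N:5](C)[N:6](C2CCC2)[CH:1]=[CH:8]1`

`C/[N:4]=[N+:5](\C)[N-:6]C(=O)C(F)(F)F.[CH:8]#[CH:1]>>C[N:4]1[N:5](C)[N:6](C(=O)C(F)(F)F)[CH:1]=[CH:8]1`

The two reactions shown share their class: either one, taken from left to right as drawn, is a 1,3-dipolar cycloaddition of an azimine to an alkyne.

One group separates these two drawings: N6 carries a cyclobutyl ring in the cyclobutyl member and a trifluoroacetyl group in the trifluoroacetyl member. Everything else about the change from left to right is the same for both. On the left of each arrow stand two molecules, the azimine and the alkyne, which is plain acetylene with its carbons C1 and C8. The azimine is an open chain of three nitrogens, N4, N5 and N6, with a methyl group on N4 and another on N5; N5 carries a formal plus charge and N6 a formal minus charge. On the right stands one molecule, a five-membered ring made of N4, N5, N6, C1 and C8. Two new bonds close that ring, N4-C8 and N6-C1. N4-N5 drops to a single bond, and C8-C1, a triple bond on the left, is a double bond on the right. The formal charges on N5 and N6 are gone. The changed group sits directly on N6, an atom that takes one of the new bonds, and it stays there on the right-hand side, where N6 is a ring atom. In the cyclobutyl member, a carbon of the four-membered ring is bonded to N6. In the trifluoroacetyl member, the carbonyl carbon is bonded to N6, and that carbon bears the oxygen and the trifluoromethyl group.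

The four reaction energies are electronic energies, computed at B3LYP-D3(BJ)/def2-SVP; a difference of 1.0 kcal/mol or less is too close to call; above that, the lower reaction energy is the more negative or less positive one; the same structures, those optimised in the gas phase, are used in both media; right-hand side less left-hand side, taken between the separate, relaxed molecules of the two sides: that is either member's reaction energy.

The cyclobutyl member's reaction energy in the gas phase amounts to -56.3 kcal/mol, the trifluoroacetyl member's to -64.6 kcal/mol; the difference comes to 8.3 kcal/mol, and the lower value belongs to the trifluoroacetyl member.

In a conductor-like polarizable continuum model of toluene the reaction energy of the cyclobutyl member is -53.1 kcal/mol and that of the trifluoroacetyl member -59.9 kcal/mol; the difference comes to 6.8 kcal/mol, and the lower value belongs to the trifluoroacetyl member.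

Subtracting the cyclobutyl member's reaction energy from the trifluoroacetyl member's gives the energy of a formal exchange: the trifluoroacetyl member's reaction forwards, the cyclobutyl member's backwards.

As the medium changes, the cyclobutyl member's reaction energy shifts by +3.2 kcal/mol, the trifluoroacetyl member's by +4.7 kcal/mol; that takes the difference from -8.3 kcal/mol to -6.8 kcal/mol: a change of 1.5 kcal/mol.

For 570 pairs from 377 reactions of the class, one reaction energy shifts by 3.7 kcal/mol and a pair's difference by 0.8 kcal/mol (median sizes); in eight pairs out of ten the difference changes by 1.7 kcal/mol at most; ranking is possible in the gas phase for 447 pairs: in the conductor-like model of toluene the ranking comes out the same in 423, opposite in none, too close to call in 24; this pair was itself counted.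

Given a further pair from this class, the difference in the conductor-like model of toluene can be put equal to the one in the gas phase, a rule that is off by 1.7 kcal/mol or less eight times out of ten; the lower member stays the lower in 423 of 447 pairs that can be ranked; for a single reaction energy the median shift is 3.7 kcal/mol, two times the difference's 0.8 kcal/mol or more; agreement between the two settings is counted; the accuracy of the continuum model is a separate matter.

The rule, applied to this pair, misses by 1.5 kcal/mol, within the 1.7 kcal/mol allowed; in the gas phase as in the conductor-like model of toluene, the lower reaction energy belongs to the trifluoroacetyl member.

How often such an estimate holds was counted on some computed cases of the class; for further cases it may hold less often.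

With the geometries unchanged, a better level, ωB97M-V/def2-TZVP, gives gas-phase reaction energies of -55.0 kcal/mol for the cyclobutyl member and -61.0 kcal/mol for the trifluoroacetyl member.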